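`O=[S:8]1(=O)[CH2:1][CH:7]=[CH:6][C@@H:3]1C1CCC1>>O=[S:8]=O.C1CC(/[CH:3]=[CH:6]/[CH:7]=[CH2:1])C1`

`O=[S:8]1(=O)[CH2:1][CH:7]=[CH:6][C@H:3]1c1ccc(Br)cc1>>O=[S:8]=O.Brc1ccc(/[CH:3]=[CH:6]/[CH:7]=[CH2:1])cc1`

Taken from left to right as drawn, the one reaction is a cheletropic loss of sulfur dioxide from a 3-sulfolene to a diene and so is the other.

In the cyclobutyl member and the 4-bromophenyl member alike, the left-hand side is one molecule: a five-membered ring of S8, C1, C7, C6 and C3, with two oxygen atoms on S8, a double bond between C7 and C6, and a methylene carbon at C1. The right-hand side is two molecules: sulfur dioxide, which holds S8 and its oxygen atoms, and an open-chain diene with the carbon sequence C1, C7, C6, C3. The bonds C1-S8 and C3-S8 break, and the five-membered ring is gone. C1-C7 rises to a double bond, C6-C3 rises to a double bond, and C7-C6 drops to a single bond. The one group changed from member to member stands on C3. In the cyclobutyl member it is a four-membered carbon ring, joined to C3 through one of its ring atoms; in the 4-bromophenyl member it is a phenyl ring joined to C3, with bromine on the ring carbon opposite that link. On both sides the group is bonded directly to an atom whose bonds change: on the left-hand side to the ring carbon C3 beside S8, on the right-hand side to C3 at one end of the diene, with C1 at the other end.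

Which member has the lower, that is the more negative, reaction energy is said only for differences above 1.0 kcal/mol; neither kind of energy has structures of its own: structures and harmonic frequencies are those of B3LYP-D3(BJ)/def2-SVP; a reaction energy is, for both members, the difference between the separate, relaxed molecules of the two sides, left-hand side subtracted from right-hand side; neither the level nor the medium changes: each number is a reaction energy at B3LYP-D3(BJ)/def2-SVP in the gas phase; free energy is meant at 298.15 K, with each molecule as an ideal gas at 1 atm; one molecule ends as two in both reactions: translation and rotation are gained at the cost of vibration, a gain of entropy that the free energy counts and the electronic energy does not.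

The reaction energies in electronic energy are 8.4 kcal/mol (the cyclobutyl member) and 3.4 kcal/mol (the 4-bromophenyl member); the 4-bromophenyl member's reaction energy is the lower of the two, by 5.0 kcal/mol.

In free energy, -8.5 kcal/mol is computed as the reaction energy of the cyclobutyl member, -13.0 kcal/mol as that of the 4-bromophenyl member, so that the 4-bromophenyl member lies 4.5 kcal/mol lower.

Run the 4-bromophenyl member's reaction forwards and the cyclobutyl member's backwards, on paper: the energy of that exchange is the 4-bromophenyl member's reaction energy less the cyclobutyl member's.

On going from electronic energy to free energy the reaction energy of the cyclobutyl member shifts by -16.9 kcal/mol, the one of the 4-bromophenyl member by -16.4 kcal/mol; with its sign, the difference is -5.0 kcal/mol before and -4.5 kcal/mol after the change, 0.5 kcal/mol apart.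

The count for this class covers 365 pairs built from 285 reactions: this change of the kind of energy shifts a reaction energy by 16.4 kcal/mol and the difference within a pair by 0.4 kcal/mol, median sizes; in eight pairs out of ten the difference changes by at most 0.8 kcal/mol; of 269 pairs with a lower member in electronic energy, that member is still the lower in free energy in 248, the other one in none, and the call is too close in 21; that count includes this pair.

On a further pair from this class, the difference in free energy can be put equal to the one in electronic energy, a rule that is off by 0.8 kcal/mol or less eight times out of ten; in 248 of the 269 ranked pairs the lower member stays the same; one reaction energy alone shifts by 16.4 kcal/mol in the median, at least double the 0.4 kcal/mol of a difference; whether the harmonic treatment is right in itself, these counts do not say.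

The rule, applied to this pair, misses by 0.5 kcal/mol, within the 0.8 kcal/mol allowed; the 4-bromophenyl member stays the lower member, in electronic energy and in free energy.

How often such an estimate holds was counted on some computed cases of the class; for further cases it may hold less often.

With the geometries unchanged, a better level, ωB97M-V/def2-TZVP, gives electronic reaction energies of +17.1 kcal/mol for the cyclobutyl member and +13.6 kcal/mol for the 4-bromophenyl member.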